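How does this reaction run, bond by bond, and how high is its barrier: `CN(C)C(=O)[CH:9]=[N+:1]=[N-:4].C[C:8]#[C:3]c1ncco1>>CN(C)C(=O)[C@@H:9]1[N:1]=[N:4][C:3](c2ncco2)=[C:8]1C`?

Let us start with the bonds that have to be made. C9-C8 and N4-C3 are the two new bonds, and each joins one partner to the other. Then look at what happens to bonds that are already there. C9-N1 drops to a single bond, and C8-C3 drops to a double bond.

Now read the two partners. In `CN(C)C(=O)[CH:9]=[N+:1]=[N-:4]` the chain runs from C9 through N1 to N4: C9 carries one hydrogen and the dimethylamide group, N1 carries the positive formal charge and N4 the negative one. In `C[C:8]#[C:3]c1ncco1` C8 and C3 are the two carbons of the triple bond; C8 bears a methyl group, and C3 bears a five-membered ring with one oxygen and one nitrogen in it. That ring and the dimethylamide group stay as drawn on both sides of the arrow. With C9 bonded to C8 and N4 bonded to C3, the atoms C9, N1, N4, C3 and C8 close a new five-membered ring in `C[C:8]1=[C:3](c2ncco2)[N:4]=[N:1][C@H:9]1C(=O)N(C)C`, and C9 keeps its hydrogen.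

As drawn, from left to right, this step is a 1,3-dipolar cycloaddition of a diazo compound to an alkyne.

Now for the path itself. The level is B3LYP-D3(BJ)/def2-SVP in the gas phase, the energies are given in electronic energy and a barrier is counted from the complex of the two partners, unless something else is named. Also, by bond order is meant the Wiberg bond order in the IAO basis. The path has a single stage. Keep your eye on two pairs of atoms: C9 with C8, and N4 with C3. At 1% of the stretch of the path in which the bonds change, the electronic energy at B3LYP-D3(BJ)/def2-SVP in the gas phase is 17.4 kcal/mol above the complex of the two partners, with C9-C8 at 2.55 Å (bond order 0.07), N4-C3 at 2.70 Å (0.04).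

What does the top of the climb cost? The path carries a barrier of 26.0 kcal/mol above the complex of the two partners, in electronic energy at B3LYP-D3(BJ)/def2-SVP in the gas phase. Beside it stands a barrier of 26.7 kcal/mol above the complex of the two partners, in electronic energy at ωB97M-V/def2-TZVP//B3LYP-D3(BJ)/def2-SVP in the gas phase.

Where does the transition state lie? The transition state comes at 30% of the stretch of the path in which the bonds change. And how far have C9-C8 and N4-C3 changed in bond order there? The two forming bonds have made 28% of their change in bond order at the transition state, on average: by that measure (under 40% early, over 60% late) it is early; where it lies on the way, in per cent of the stretch, is another measure.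

Do C9-C8 and N4-C3 change together, or one after the other? Along the path N4-C3 lags behind C9-C8. For each bond, C9-C8 is half changed at 39% of the stretch of the path in which the bonds change; N4-C3 is half changed at 60% of that stretch.

Once more, look at the atom pairs C9 with C8 and N4 with C3. At 97% of the stretch of the path in which the bonds change, the electronic energy at B3LYP-D3(BJ)/def2-SVP in the gas phase is 22.1 kcal/mol below the complex of the two partners, with C9-C8 at 1.52 Å (bond order 0.99), N4-C3 at 1.56 Å (0.97). The point at 97% of that stretch is not the path's end: its energy stands 17.2 kcal/mol above the minimum at the product end of the path. The calculation gives a reaction energy of -39.3 kcal/mol between the minima at the two ends of the path, in electronic energy at B3LYP-D3(BJ)/def2-SVP in the gas phase.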